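How much of the new ring actually exists by the time these two molecules reach the top of their climb?

The whole change, as drawn, is `Cc1ccc([C:1]#[N+:2][CH2-:6])cc1.N#CC[N:5]=[CH2:8]>>Cc1ccc([C:1]2=[N:2][CH2:6][N:5](CC#N)[CH2:8]2)cc1`. As drawn, from left to right, this step is a 1,3-dipolar cycloaddition of a nitrile ylide to an imine. Partner A is `[CH2-:6][N+:2]#[C:1]c1ccc(C)cc1`, which bears C1, N2 and C6, and partner B is `[CH2:8]=[N:5]CC#N`, which bears N5 and C8.

Start with the drawing. In partner A, C1 carries the benzene ring with its methyl group, N2 stands between C1 and C6, the positive charge is drawn on N2 and the negative charge on the methylene end, C6. In partner B, C8 is a bare methylene end, double-bonded to N5, and N5 carries the cyanomethyl group. Two bonds have to form: C1-C8 and C6-N5. C8-N5 drops to a single bond, and C1-N2 drops from a triple to a double bond. The product holds a five-membered ring.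

That leaves several open questions. Which partner gives electrons to which? How far has each new bond come at the transition state? How high is the barrier, and where does the step end?

Before any numbers, the conventions. Here the level is ωB97M-V/def2-TZVP//B3LYP-D3(BJ)/def2-SVP in the gas phase, energies are told in electronic energy and a barrier is measured from the complex of the two partners, save where something else is named. Charges are IAO charges and bond orders are Wiberg bond orders in the IAO basis, at B3LYP-D3(BJ)/def2-SVP.

Take the electrons to begin with. Of the two possible orbital pairings, the gap from the HOMO of partner B to the LUMO of partner A at B3LYP-D3(BJ)/def2-SVP, 6.3 eV, is larger than the gap from the HOMO of partner A to the LUMO of partner B at B3LYP-D3(BJ)/def2-SVP, 4.4 eV. The direction of flow comes from the charges: partner A has given up 0.23 e of charge at the transition state. Where does it show on the reacting atoms? On the giving side, the carbon of partner A starts with a charge of -0.07 e on C1 at the reactant end of the path and arrives with a charge of 0.05 e on C1 at the transition state. On the receiving side, the nitrogen of partner B starts with a charge of -0.26 e on N5 at the reactant end of the path and arrives with a charge of -0.35 e on N5 at the transition state.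

Now the geometry of the new ring. The optimised structure has C1-C8 at 2.22 Å and C6-N5 at 2.58 Å. The finished ring brings C1-C8 measuring 1.52 Å at the product end of the path and C6-N5 measuring 1.47 Å.

How much bonding is there at that stretched stage? The bond order of C1-C8 at the transition state, 0.32, is larger than that of C6-N5, 0.18. Measured against the whole journey of each bond, C1-C8 has made 30% of its change in bond order at the transition state, and C6-N5 has made 18% of its change in bond order. The two forming bonds have made 24% of their change in bond order on average. Among the bonds present from the start, the calculation has C8-N5 with a bond order of 1.66 and C6-N2 with a bond order of 1.54. As for its place along the path, the transition state is early.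

Then the height of the climb. The calculation gives a 5.6 kcal/mol barrier at ωB97M-V/def2-TZVP//B3LYP-D3(BJ)/def2-SVP in the gas phase, in electronic energy, above the complex of the two partners. The step ends with a -66.3 kcal/mol reaction energy at ωB97M-V/def2-TZVP//B3LYP-D3(BJ)/def2-SVP in the gas phase, in electronic energy, between the minima at the two ends of the path.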